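A ring of four atoms. That was the forecaster's first thought, and it expected a barrier that would be high for that reason. I write the step down before I go further: `C=[C:3](O)[CH:1](N)[CH:9](C)[OH:8]>>C/[CH:9]=[CH:1]\N.C=[C:3](O)[OH:8]`.

I read the drawing for myself. The reactant is `C=[C:3](O)[CH:1](N)[CH:9](C)[OH:8]`. C1 carries the amino group and is bonded to C3 and to C9. C9 carries a methyl group and the hydroxyl oxygen O8. C3 carries a hydroxyl group and a terminal methylene. The products are `C/[CH:9]=[CH:1]\N` and `C=[C:3](O)[OH:8]`. So C1-C3 breaks. C9-O8 breaks. C3-O8 forms. C1-C9 rises to a double bond. The four reacting atoms are C3, C1, C9 and O8, and they close the ring of four.

Now the forecast, item by item. The forecaster reasoned that the amino group would steady the new double bond and some positive character on C1. It thought the cleavage could be polar, and that the groups on C3 would help C3 take up the oxygen. The methyl group was thought to help C9 a little. These features should soften the barrier, the forecaster argued, but it expected two bonds breaking in a small ring to keep the barrier high.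

On the geometry, the forecaster judged the carbon-carbon cleavage to be the most demanding event. It expected the polar character to let that bond run ahead, so that C1-C3 would be strongly stretched. The forecaster pictured C9-O8 as less stretched, with the oxygen still partly attached to C9 while being handed to C3. The forecaster concluded that both breaking bonds would stand near the middle of their change, so that the transition state would be central.

I turn to the calculation, geometry before anything else. The saddle point shows lengths of 1.59 Å for C3-O8 and 1.66 Å for C1-C3 and 1.89 Å for C9-O8 at the transition state.

How far has each bond changed there? A convention comes in here: by bond order is meant the Wiberg bond order in the IAO basis, by charge the IAO charge, at B3LYP-D3(BJ)/def2-SVP on the data set's geometries. On the new bond and the carbon-carbon bond: C3-O8 has made 61% of its change in bond order at the transition state, and C1-C3 has made 24% of its change in bond order. On the carbon-oxygen bond that breaks: C9-O8 has made 54% of its change in bond order. I set the two breaking bonds side by side: the bond order of C1-C3 at the transition state, 0.74, is larger than that of C9-O8, 0.45. The forecaster's guess that C1-C3 would run ahead of C9-O8 does not hold. The calculation also gives C1-C9 with a bond order of 1.10 at the transition state. As a whole, on average the three forming and breaking bonds stand at 46% of their change in bond order. The charges I note are 0.36 e on C3 and -0.49 e on O8.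

Next the energies. Throughout, energies are given in electronic energy at B3LYP-D3/TZVP in the gas phase, unless something else is named, and a barrier is counted from the reactant as the data set optimised it on its own. The RGD1 data set gives the energies, at B3LYP-D3/TZVP; ours, on the set's geometries, are the bond orders and charges, at B3LYP-D3(BJ)/def2-SVP; the set assigned the saddle point to this reaction with a trained classifier, and it reports no path followed from it at a DFT level. The calculation gives a barrier in electronic energy at B3LYP-D3/TZVP in the gas phase (above the reactant as the data set optimised it on its own) that comes to 76.2 kcal/mol. For the two sides it gives a reaction energy of 18.4 kcal/mol in electronic energy at B3LYP-D3/TZVP in the gas phase (between the molecules of the two sides, each as the data set optimised it on its own). For the way back it gives a 57.8 kcal/mol reverse barrier in electronic energy at B3LYP-D3/TZVP in the gas phase (above the separate products, each as the data set optimised it on its own).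

Now the verdicts, one at a time. On the carbon-carbon bond: the blind forecast of 2.10 Å for C1-C3 at the transition state was 0.44 Å too long. On the carbon-oxygen bond: the forecast of 1.90 Å for C9-O8 was 0.01 Å too long, which counts as a hit. On the look of the saddle point: the blind forecast that the transition state would be central holds: the saddle point is central. On the barrier: the blind forecast of 42.0 kcal/mol for the barrier in electronic energy at B3LYP-D3/TZVP in the gas phase (above the reactant as the data set optimised it on its own) was 34.2 kcal/mol too low.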